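Which of two paths for the ring closure of the azide `COC(=O)[N:2]=[N+:4]=[N-:5]` with the alkene `C[C:6](C1CCC1)=[CH2:9]` has the lower barrier, and in what do their transition states differ?

Both paths start from these same two molecules and differ in which nitrogen meets which carbon. In the azide, N2 carries the carbonyl group, N5 is the terminal nitrogen, and N4 stands between them. In the alkene, C9 is a methylene end, and C6 carries a methyl group and a cyclobutyl ring.

The path named substituted carbon at substituted nitrogen is drawn as `COC(=O)[N:2]=[N+:4]=[N-:5].C[C:6](C1CCC1)=[CH2:9]>>COC(=O)[N:2]1[N:4]=[N:5][CH2:9][C@@:6]1(C)C1CCC1`. Here N2-C6 forms and N5-C9 forms, which leads to `COC(=O)N1N=NC[C@@]1(C)C1CCC1`. The path named substituted carbon at terminal nitrogen is drawn as `COC(=O)[N:2]=[N+:4]=[N-:5].C[C:6](C1CCC1)=[CH2:9]>>COC(=O)[N:2]1[N:4]=[N:5][C@:6](C)(C2CCC2)[CH2:9]1`. Here N2-C9 forms and N5-C6 forms, which leads to `COC(=O)N1C[C@@](C)(C2CCC2)N=N1`.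

Each product holds a five-membered ring of N2, N4, N5, C6 and C9, and that ring keeps a double bond between N4 and N5. The two products differ in their connections: in one, the carbon with the methyl group and the cyclobutyl ring sits on N2 and the methylene carbon on N5, while in the other these two carbons have changed places. On both paths C6-C9 drops to a single bond, and N2-N4 drops to a single bond.

Three things are open. What does each transition state look like? What barrier does each path show? In what do the two transition states differ?

The charges are IAO charges and the bond orders are of Wiberg's kind, in the IAO basis, at B3LYP-D3(BJ)/def2-SVP. On each path the reacting atoms form a ring of five atoms at the transition state. Along the route that joins N2 to C6, the two forming bonds have made 31% of their change in bond order on average at the transition state of the substituted carbon at substituted nitrogen path. Along the route that joins N2 to C9, the two forming bonds have made 33% of their change in bond order on average at the transition state of the substituted carbon at terminal nitrogen path.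

Now the energies. What follows is electronic energy at ωB97M-V/def2-TZVP on geometries from B3LYP-D3(BJ)/def2-SVP in the gas phase, with each barrier counted from the separated molecules, wherever nothing else is named. Set side by side, from the substituted carbon at substituted nitrogen path to the substituted carbon at terminal nitrogen path the barrier in electronic energy above the separated molecules at ωB97M-V/def2-TZVP//B3LYP-D3(BJ)/def2-SVP in the gas phase goes up by 2.9 kcal/mol, from 18.9 kcal/mol to 21.8 kcal/mol. The verdict on the fork is plain in the calculation: the substituted carbon at substituted nitrogen path is favoured over the substituted carbon at terminal nitrogen path, of the paths computed.

What, then, of the two products? The reaction energy in electronic energy between the separate, relaxed molecules of the two sides at ωB97M-V/def2-TZVP//B3LYP-D3(BJ)/def2-SVP in the gas phase on the substituted carbon at substituted nitrogen path, -32.7 kcal/mol, and that on the substituted carbon at terminal nitrogen path, -33.6 kcal/mol, are about the same.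

Where do the two saddle points stand on their paths? The transition state is early in both paths, and the mean share of their change in bond order that the two forming bonds have made at the transition state of the substituted carbon at substituted nitrogen path, 31%, and that at the transition state of the substituted carbon at terminal nitrogen path, 33%, are about the same.

How even is the making of the two new bonds on each path? The synchronicity at the transition state of the substituted carbon at substituted nitrogen path, 0.81, is smaller than that at the transition state of the substituted carbon at terminal nitrogen path, 0.95.

The charges on the reacting atoms come next. At the nitrogen that carries the carbonyl group, the charge on N2 at the transition state of the substituted carbon at substituted nitrogen path, -0.25 e, is more negative than that at the transition state of the substituted carbon at terminal nitrogen path, -0.22 e. At the terminal nitrogen, the charge on N5 at the transition state of the substituted carbon at substituted nitrogen path, -0.11 e, is more positive than that at the transition state of the substituted carbon at terminal nitrogen path, -0.14 e.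

The two alkene carbons complete the view. On the route that joins N2 to C6, the calculation has 0.10 e on C6 at the transition state of the substituted carbon at substituted nitrogen path and -0.31 e on C9. On the route that joins N2 to C9, the optimised structure has 0.02 e on C6 at the transition state of the substituted carbon at terminal nitrogen path and -0.23 e on C9.

A second pair of barriers comes from the method behind the geometries: the barrier in electronic energy above the separated molecules at B3LYP-D3(BJ)/def2-SVP in the gas phase on the substituted carbon at terminal nitrogen path, 14.1 kcal/mol, is higher than that on the substituted carbon at substituted nitrogen path, 11.1 kcal/mol.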